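`FC(F)/[C:2](=[CH:1]\CCCC[CH:9]=[CH2:7])[CH:6]=[CH2:4]`

Two new carbon-carbon bonds have to be made, C1-C9 and C4-C7. Three drawn double bonds are given up in the same step: C1-C2, C6-C4 and C9-C7 each drop to a single bond, and C2-C6 rises to a double bond. Nothing leaves the molecule, and no single bond of the reactant is cut. The step as drawn is `FC(F)/[C:2](=[CH:1]\CCCC[CH:9]=[CH2:7])[CH:6]=[CH2:4]>>FC(F)[C:2]1=[CH:6][CH2:4][CH2:7][C@H:9]2CCCC[C@@H:1]21`. As drawn, from left to right, this step is an intramolecular Diels-Alder reaction.

In the reactant, C1, C2, C6 and C4 make up a chain of two double bonds joined by the single bond C2-C6. The difluoromethyl group sits on C2, an inner atom of that chain. C9 and C7 carry the third double bond, and C7 is a methylene end, as is C4. Four methylene groups link C1 to C9, so forming C1-C9 closes a ring through that link, and forming C4-C7 closes a second ring through C2 and C6. The product as drawn holds two fused six-membered rings, with a double bond and the difluoromethyl group in one of them. C1 and C9 are the atoms shared by both rings, and C2-C6 is the double bond that remains.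

For the energies, the level is B3LYP-D3(BJ)/def2-SVP in the gas phase, the energies are given in electronic energy and a barrier is counted from the minimum at the reactant end of the path, unless something else is named. For the bonds, bond orders are Wiberg bond orders in the IAO basis and charges are IAO charges. C1-C9 and C4-C7 are the bonds to look at on the climb: at 25% of the stretch of the path in which the bonds change, the electronic energy at B3LYP-D3(BJ)/def2-SVP in the gas phase is 10.2 kcal/mol above the minimum at the reactant end of the path, with C1-C9 at 2.49 Å (bond order 0.13), C4-C7 at 2.50 Å (0.14).

Where does the transition state lie? 44% of the stretch of the path in which the bonds change lies before the transition state. How high does it stand? The calculation gives a 13.6 kcal/mol barrier above the minimum at the reactant end of the path, in electronic energy at B3LYP-D3(BJ)/def2-SVP in the gas phase. Beside it stands a 17.9 kcal/mol barrier above the minimum at the reactant end of the path, in electronic energy at ωB97M-V/def2-TZVP//B3LYP-D3(BJ)/def2-SVP in the gas phase. How far have the two forming bonds come at the transition state? The two forming bonds have made 33% of their change in bond order at the transition state, on average: by that measure (under 40% early, over 60% late) it is early; where it lies on the way, in per cent of the stretch, is another measure. Along the path the bonds change in one stage.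

C1-C9 and C4-C7 are again the bonds to look at: at 73% of the stretch of the path in which the bonds change, the electronic energy at B3LYP-D3(BJ)/def2-SVP in the gas phase is 1.7 kcal/mol below the minimum at the reactant end of the path, with C1-C9 at 2.01 Å (bond order 0.73), C4-C7 at 1.95 Å (0.79). At 73% of that stretch the path is not yet at its end: the energy there lies 42.2 kcal/mol above the minimum at the product end of the path. The calculation finds a reaction energy of -43.9 kcal/mol between the minima at the two ends of the path, in electronic energy at B3LYP-D3(BJ)/def2-SVP in the gas phase.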